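At the reactant end of the path stands the left-hand structure of `COC(=O)C1CCC[C:1](=[O+:3][O-:8])CCC1>>COC(=O)C1CCC[C:1]2(CCC1)[O:3][O:8]2`. Its carbocycle has eight ring atoms, and one of them carries the ester group. Three methylene groups lie on each side between that ring atom and the carbon across the ring. That carbon is C1. C1 carries a double bond to O3, and O3 is joined in turn to the terminal oxygen O8. As drawn, O3 holds a formal positive charge and O8 a formal negative charge. The right-hand structure holds no formal charges. It contains a three-membered ring of one carbon and two oxygens, and that carbon is also a member of the eight-membered ring. The shared carbon is C1, and its partners in the new ring are O3 and O8. C1 has three bonded neighbours on the left and four on the right. One bond forms: C1-O8 closes the new ring. C1-O3 drops to a single bond in the same step. The ester group is drawn alike on both sides. The step drawn here, read from left to right, is a closure of a carbonyl oxide to a dioxirane.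

Energies enter from here on: in what follows, unless something else is named, barriers are counted from the minimum at the reactant end of the path and given in electronic energy, in the gas phase, at B3LYP-D3(BJ)/def2-SVP. Bond orders enter as well: the charges are IAO charges and the bond orders are of Wiberg's kind, in the IAO basis. The atoms to look at along the path are C1 and O8, the pair joined by the new bond. At 2% of the stretch of the path in which the bonds change, the electronic energy at B3LYP-D3(BJ)/def2-SVP in the gas phase is 20.1 kcal/mol above the minimum at the reactant end of the path, with C1-O8 at 2.01 Å (bond order 0.34). Where does the transition state lie? The transition state is reached at 5% of the stretch of the path in which the bonds change. How high is the barrier? The path carries a barrier of 20.0 kcal/mol in electronic energy above the minimum at the reactant end of the path at B3LYP-D3(BJ)/def2-SVP in the gas phase. A second level of theory gives a barrier of 19.1 kcal/mol in electronic energy above the minimum at the reactant end of the path at ωB97M-V/def2-TZVP//B3LYP-D3(BJ)/def2-SVP in the gas phase. Along the path the bonds change in one stage. How far has the forming bond come at the transition state? At the transition state the forming bond stands at 9% of its change in bond order; under 40% counts as early and over 60% as late, so it is early; the per cent of the stretch measures something else, the place on the way. Where on the stretch does the new bond reach the midpoint of its change? C1-O8 is half changed at 40% of the stretch of the path in which the bonds change.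

C1 and O8 are again the atoms to look at. At 73% of the stretch of the path in which the bonds change, the electronic energy at B3LYP-D3(BJ)/def2-SVP in the gas phase is 2.3 kcal/mol above the minimum at the reactant end of the path, with C1-O8 at 1.61 Å (bond order 0.79). The point at 73% of that stretch is not the path's end: its energy stands 20.2 kcal/mol above the minimum at the product end of the path. The step has a reaction energy of -17.9 kcal/mol in electronic energy between the minima at the two ends of the path at B3LYP-D3(BJ)/def2-SVP in the gas phase.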